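`O=[CH:6][N:8](O)[CH2:5][OH:7]`

Start with what sits on the reacting atoms, as you can read it off the drawing. N8 carries three groups: a formyl group through its carbon C6, a hydroxyl group, and a methylene carbon, C5. C5 in turn bears the hydroxyl oxygen O7. Here is the step as drawn: `O=[CH:6][N:8](O)[CH2:5][OH:7]>>O[N:8]=[CH2:5].O=[CH:6][OH:7]`. The steps of its class are taken from two public data sets and computed anew: those in which the same pattern of bonds between the same elements forms, breaks and changes in order.

What do you have on the left? One molecule, `O=[CH:6][N:8](O)[CH2:5][OH:7]`, a formamide whose nitrogen bears both a hydroxyl group and a hydroxymethyl group. You will find no formal charge anywhere in it. Now follow the chain of atoms O7, C5, N8, C6: O7 stands at one end, and the formyl carbon stands at the other.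

Which bonds change? Take the new one to begin with: C6-O7 forms, joining the two ends of that chain. Two bonds break, and you can name them at once: N8-C6 breaks, and C5-O7 breaks. So O7 passes from C5 to C6, and the formyl group leaves the nitrogen. And the hydrogens? Each stays on its atom as drawn: O7 keeps its hydrogen, C6 keeps its hydrogen, and C5 keeps its two. At the saddle point, the reacting atoms C5, N8, C6 and O7 form a ring of four atoms.

What do you have on the right? Two molecules. In `[CH2:5]=[N:8]O`, the oxime of formaldehyde, C5-N8 rises to a double bond, and N8 still bears its hydroxyl group. In `O=[CH:6][OH:7]`, formic acid, C6 now bears O7 beside its double-bonded oxygen.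

On geometries from B3LYP-D3(BJ)/def2-SVP throughout: electronic energies in the gas phase, with barriers from the minimum at the reactant end of the path. -0.5 kcal/mol: by so much this step's barrier moves from B3LYP/def2-SVP, 60.2 kcal/mol, to B3LYP-D3(BJ)/def2-SVP, 59.7 kcal/mol. The 143 steps of its class computed alike show -0.3 kcal/mol in the median for that change, eight of ten between -1.0 kcal/mol and +0.3 kcal/mol: this step lies inside that span. The class's median move, -0.3 kcal/mol, is small: what counts on a next step of this class computed alike is the allowance: the barrier at B3LYP/def2-SVP with the median added came within 0.7 kcal/mol of the barrier at B3LYP-D3(BJ)/def2-SVP in eight of ten or more of these steps. For this step the sum is 59.9 kcal/mol and the barrier at B3LYP-D3(BJ)/def2-SVP 59.7 kcal/mol: 0.2 kcal/mol apart, within the allowance; taken as it is, the barrier at B3LYP/def2-SVP misses that at B3LYP-D3(BJ)/def2-SVP by 0.5 kcal/mol; this step is one of the 143 steps counted.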